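I start with what is drawn. Here is the first partner: `CC/[CH:6]=[N+:1](/C)[O-:2]`. C6 carries an ethyl group and one hydrogen, and it is double-bonded to N1. N1 carries a methyl group and O2. N1 has the formal positive charge and O2 the formal negative charge. So the two ends of this unit are C6 and O2. Here is the second partner: `N#C/[CH:3]=[CH:9]/C#N`. C3 and C9 are joined by a double bond. Each of them carries one cyano group and one hydrogen, and the two cyano groups stand trans as drawn.

Now I draw the reaction: `CC/[CH:6]=[N+:1](/C)[O-:2].N#C/[CH:3]=[CH:9]/C#N>>CC[C@H:6]1[N:1](C)[O:2][C@H:9](C#N)[C@H:3]1C#N`. Two bonds form, C6-C3 and O2-C9. C6-N1 drops to a single bond, and so does C3-C9. The new ring has five members: C6, N1, O2, C9 and C3. That settles the connectivity, and I commit to it. Where is the fork? Both paths make the same two bonds, so I tell them apart by their products. Path 2 leads to `CC[C@@H:6]1[C@H:3](C#N)[C@@H:9](C#N)[O:2][N:1]1C`. Path 1 leads to `CC[C@@H:6]1[C@@H:3](C#N)[C@H:9](C#N)[O:2][N:1]1C`. The two products carry the same groups on the same ring atoms. They differ in the configuration at C3 and C9.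

The forecaster reasoned that path 2 would set the cyano group on C3 cis to the ethyl group on C6. The forecaster expected that these two neighbours would press on each other already at the transition state. The forecaster reasoned that path 1 would set the cyano group on C3 trans to the ethyl group and leave the cyano group on C9 remote from it. The forecaster expected that path 1 would have the lower barrier. The forecaster reasoned that the slender shape of a cyano group would limit the gap between the two barriers.

Energies are given in electronic energy at ωB97M-V/def2-TZVP//B3LYP-D3(BJ)/def2-SVP in the gas phase and a barrier is counted from the separated molecules, unless something else is named. The blind forecast that path 1 would have the lower barrier holds: the barrier in electronic energy above the separated molecules at ωB97M-V/def2-TZVP//B3LYP-D3(BJ)/def2-SVP in the gas phase on path 1, 5.2 kcal/mol, is lower than that on path 2, 7.2 kcal/mol. Now the size of the gap. The blind forecast of 1.5 kcal/mol for the gap by which path 1 would lie below the other, both barriers taken in electronic energy above the separated molecules at ωB97M-V/def2-TZVP//B3LYP-D3(BJ)/def2-SVP in the gas phase, came out 0.5 kcal/mol too small, which counts as a hit.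

I fix the comparison between the two paths. In the calculation, the barrier in electronic energy above the separated molecules at ωB97M-V/def2-TZVP//B3LYP-D3(BJ)/def2-SVP in the gas phase of path 1 lies 2.0 kcal/mol below that of path 2. Path 1 is favoured over path 2, of the paths computed.

What sets the two transition states apart? I begin with what they share. On both paths the reacting atoms form a ring of five atoms at the transition state. To say how far each bond has come I need a yardstick: bond orders are Wiberg bond orders in the IAO basis, at B3LYP-D3(BJ)/def2-SVP. The transition state is central in both paths. I compare the progress of the two new bonds across the paths. The two paths are about the same in the share of its change in bond order that C6-C3 has made and the share of its change in bond order that O2-C9 has made, all at the transition state. For path 2 the calculation adds that C6-C3 and O2-C9 are about equally far along at the transition state of path 2.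

Now what differs. I take the distances at each saddle point, one path at a time. The optimised structure of path 2 has C6-C3 at 2.17 Å and O2-C9 at 1.99 Å at the transition state of path 2. The optimised structure of path 1 has C6-C3 at 2.09 Å and O2-C9 at 2.02 Å at the transition state of path 1. C6-C3 at the transition state of path 1, 2.09 Å, is shorter than that bond at the transition state of path 2, 2.17 Å.

Does the barrier go along with the C6-C3 distance at the transition state?

In this pair the lower barrier in electronic energy above the separated molecules at ωB97M-V/def2-TZVP//B3LYP-D3(BJ)/def2-SVP in the gas phase goes with the shorter C6-C3 distance at the transition state.

I turn to the products. On that side of the path, the reaction energy in electronic energy between the separate, relaxed molecules of the two sides at ωB97M-V/def2-TZVP//B3LYP-D3(BJ)/def2-SVP in the gas phase on path 1, -31.1 kcal/mol, is lower than that on path 2, -29.6 kcal/mol. One comparison remains. The barrier in electronic energy above the separated molecules at B3LYP-D3(BJ)/def2-SVP in the gas phase on path 1, 1.2 kcal/mol, is lower than that on path 2, 2.7 kcal/mol.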